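`C[S@@:4]([S:9][CH3:7])=[O:2]>>[CH2:7]=[S:9].C[S:4][OH:2]`

`N#C[S@:4]([S:9][CH3:7])=[O:2]>>[CH2:7]=[S:9].N#C[S:4][OH:2]`

Each of the two reactions drawn here, read from left to right, is a syn elimination of a thiosulfinate over five centres, giving a thiocarbonyl compound and a sulfenic acid.

Same in both, the methyl member and the cyano member: the reactant is a thiosulfinate with a methyl carbon, C7, on S9, S9 joined to S4, and O2 double-bonded to S4. H7 starts on C7. The H7-O2 bond forms, the H7-C7 bond breaks, and the S9-S4 bond breaks. C7-S9 rises to a double bond and S4-O2 drops to a single bond. The one change is the group on S4: a methyl group in the methyl member, a cyano group in the cyano member. Either group is bonded directly to S4, an atom that loses its bond to S9, and stays on it throughout. Neither group holds a bond that forms or breaks. Products: the thiocarbonyl compound made of C7 and S9, with two hydrogens left on C7, the same in both members, and a sulfenic acid with S4 bearing the changed group and O2 bearing the former H7.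

The energies at both levels rest on the geometries optimised at B3LYP-D3(BJ)/def2-SVP; two barriers that lie 1.0 kcal/mol or less apart count as too close to call; the barriers are given in electronic energy, in the gas phase; the two barriers have the same kind of zero: the reactant at its lowest located minimum. At B3LYP/def2-SVP one finds a barrier of 16.9 kcal/mol for the methyl member and of 15.3 kcal/mol for the cyano member; the gap is 1.6 kcal/mol, and the lower barrier is the cyano member's. At B3LYP-D3(BJ)/def2-SVP the calculation gives 17.1 kcal/mol for the methyl member and 15.8 kcal/mol for the cyano member, a gap of 1.3 kcal/mol with the cyano member as the lower. Set against B3LYP/def2-SVP, B3LYP-D3(BJ)/def2-SVP moves the methyl member's barrier by +0.2 kcal/mol and the cyano member's by +0.5 kcal/mol; the cyano member's barrier less the methyl member's makes a gap of -1.6 kcal/mol before the change and of -1.3 kcal/mol after, a move of 0.3 kcal/mol. Over 87 counted pairs, made of 71 reactions of this class, barriers move by 0.8 kcal/mol in the median, gaps by 0.4 kcal/mol, each taken without its sign; in eight of ten pairs the gap moves by 0.8 kcal/mol at most; 33 of the pairs have a gap that is called at B3LYP/def2-SVP: at B3LYP-D3(BJ)/def2-SVP the order is kept in 29 of these, turned round in none and too close to call in 4; the class's count takes in this pair too. For a further pair of this class, take the gap at B3LYP/def2-SVP as the estimate of the gap at B3LYP-D3(BJ)/def2-SVP, usually to within 0.8 kcal/mol; a barrier by itself moves by 0.8 kcal/mol in the median, at least twice as far as a gap (0.4 kcal/mol); these numbers are on the change of level alone, not on how true either level is. This pair's gap moves by 0.3 kcal/mol, within the allowance of 0.8 kcal/mol; the cyano member has the lower barrier at B3LYP/def2-SVP and at B3LYP-D3(BJ)/def2-SVP alike: the order holds.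

How often such an estimate holds was counted on some computed cases of the class; for further cases it may hold less often.

Oxidised sulfur needs a larger basis than def2-SVP. With the geometries unchanged, a better level, ωB97M-V/def2-TZVP, gives barriers of 28.3 kcal/mol for the methyl member and 28.7 kcal/mol for the cyano member. By those values the two barriers are too close to rank.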